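How far along its path does the saddle point of this step lie, and where does that place it among the other steps of its class?

Begin at the reactant end of the path, before any bond has started to change. The reaction as drawn is `C/[N:7]=[N+:8](\C)[N-:2]C(=O)C(F)(F)F.C[C:9](CC#N)=[CH2:5]>>C[N:7]1[N:8](C)[N:2](C(=O)C(F)(F)F)[CH2:5][C@:9]1(C)CC#N`. As drawn, from left to right, this step is a 1,3-dipolar cycloaddition of an azimine to an alkene.

Let us take the two molecules in turn, atom by atom. The azimine is `C/[N:7]=[N+:8](\C)[N-:2]C(=O)C(F)(F)F`, and its reacting part is a chain of three nitrogen atoms. N7 carries a methyl group and is joined by a double bond to N8. N8 carries the other methyl group and the formal positive charge. N8 is joined by a single bond to N2, which carries the formal negative charge. N2 also bears a trifluoroacetyl group: a carbonyl carbon sits on N2, and a trifluoromethyl group sits on that carbon. The two ends of the chain are therefore different, with a methyl group at one end and an acyl group at the other.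

The alkene is `C[C:9](CC#N)=[CH2:5]`. Its double bond runs between C5 and C9. C5 is a methylene end, with two hydrogens and nothing else. C9 bears two carbon groups, a methyl group and a cyanomethyl group, and in the cyanomethyl group a methylene carbon stands between C9 and the cyano group.

Now read across the arrow. Two bonds form, and each joins an end of the nitrogen chain to an end of the alkene. N7-C9 forms, so the nitrogen with the methyl group meets the carbon with two groups. N2-C5 forms, so the nitrogen with the acyl group meets the methylene end. N7-N8 drops to a single bond, and C9-C5 drops to a single bond.

The product is `C[N:7]1[N:8](C)[N:2](C(=O)C(F)(F)F)[CH2:5][C@:9]1(C)CC#N`. Its ring holds five atoms, in the order N7, N8, N2, C5, C9, and the molecule carries no formal charges. Each nitrogen keeps the group it came with, and C9 keeps its methyl and cyanomethyl groups and is drawn as a stereocentre.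

At the saddle point the reacting atoms form a ring of five atoms, and the shape of the transition state is exo.

At B3LYP-D3(BJ)/def2-SVP in the gas phase: electronic energies, counted from the complex of the two partners; a bond's progress is the share made of its change in Wiberg bond order between the path's two ends. 16.2 kcal/mol is the barrier, -26.3 kcal/mol the reaction energy. At the saddle point N7-C9 measures 2.17 Å (bond order 0.38) and N2-C5 measures 2.04 Å (bond order 0.42). The 202 steps of its class, computed alike, have a median of 39% for how far the two forming bonds have come at the saddle point, and eight of ten lie between 34% and 42%; here it is 40% on the mean: this step lies inside that span. Halved at the median of their reaction energies, -29.3 kcal/mol, these steps show a median of 37% at the saddle points of the more downhill half and of 39% in the other half: in this class the bonds have come less far at the saddle points of the more downhill steps; this step is of the less downhill half. Its class beside two others computed alike, in the order of their median reaction energies; each gives that median and the median of how far the bonds have come at the saddle points: 126 steps of the kind a 1,3-dipolar cycloaddition of an azomethine ylide to an alkyne: -67.5 kcal/mol, 21%; this step's own class, 202 steps: -29.3 kcal/mol, 39%; 47 steps of the kind a [3,3]-sigmatropic shift of an allylic azide (Winstein rearrangement): +3.7 kcal/mol, 53%. Eight of ten or more of the steps of this step's class keep within 5 points of its median; allow for as much on a next step of the class; less far the more downhill that next step is.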